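On seeing the two structures, the forecaster thought of a dipolar cycloaddition in which a three-atom unit adds across an alkene to close a ring. To fix the names, partner A is `N#C[C:7]#[N+:8][O-:5]`, which bears O5, C7 and N8, and partner B is `O=[N+]([O-])/[CH:1]=[CH:2]/C1CC1`, which bears C1 and C2. As drawn, C7 carries a cyano group, C1 carries the nitro group and C2 carries the cyclopropyl ring. The bonds C7-C1 and O5-C2 form, so the product holds a five-membered ring built from C7, N8, O5, C2 and C1.

The forecaster reasoned that both partners would be short of a high-lying filled orbital from which to donate. It reasoned that such a pairing should cost something beyond a well-paired case. The forecaster judged additions of this dipole type to be easy by nature, and it expected the climb from the complex of the two partners to stay small on that account. For the geometry, the forecaster argued that the carbon end of the dipole and the alkene carbon would carry the largest orbital coefficients. It therefore expected the new carbon-carbon contact to be the shorter of the two and the carbon-oxygen contact the longer. With both contacts still long and the alkene only partly pyramidalised, the forecaster concluded that the saddle point should lie early. It thought that an addition releasing much energy would point the same way.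

The geometry comes before the energies. At the optimised saddle point the reacting atoms form a ring of five atoms, and along the path the bonds change in one stage. The carbon-carbon contact appears with a C7-C1 distance of 2.19 Å at the transition state, to be set beside a C7-C1 distance of 1.51 Å at the product end of the path. On this length, the blind forecast of 2.20 Å for C7-C1 at the transition state was 0.01 Å too long, which counts as a hit. The oxygen end shows an O5-C2 distance of 2.34 Å, and the closed ring has an O5-C2 distance of 1.47 Å at the product end of the path. The blind forecast of 2.45 Å for O5-C2 at the transition state was 0.11 Å too long, which counts as a hit.

Distances alone do not say how much bonding has been made, and bond orders serve for that; throughout, by bond order is meant the Wiberg bond order in the IAO basis, by charge the IAO charge, at B3LYP-D3(BJ)/def2-SVP. The calculation assigns a C7-C1 bond order of 0.29 at the transition state and an O5-C2 bond order of 0.21. Expressed as progress, C7-C1 stands at 30% of its change in bond order, and O5-C2 stands at 23% of its change in bond order. The bonds that were already present show a C1-C2 bond order of 1.52 and a C7-N8 bond order of 1.98. Over both new bonds, the two forming bonds have made 27% of their change in bond order on average. Regarding the place of the saddle point along the path, the blind forecast that the transition state would be early holds: the saddle point is early.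

There remains the question of how high the saddle point stands. For the energies, the level is ωB97M-V/def2-TZVP//B3LYP-D3(BJ)/def2-SVP in the gas phase and the energies are given in electronic energy, unless something else is named; a barrier is counted from the complex of the two partners. The two minima at the ends of the path are separated by a reaction energy of -41.7 kcal/mol in electronic energy between the minima at the two ends of the path at ωB97M-V/def2-TZVP//B3LYP-D3(BJ)/def2-SVP in the gas phase. A decomposition of the climb from the separated molecules is available: the 20.7 kcal/mol of electronic energy to distort partner A, the 4.9 kcal/mol of electronic energy to distort partner B and the electronic interaction energy of -15.0 kcal/mol between them add up to the barrier of 10.6 kcal/mol in electronic energy above the separated molecules at B3LYP-D3(BJ)/def2-SVP in the gas phase. Within that decomposition, the electronic distortion energy of partner B at B3LYP-D3(BJ)/def2-SVP in the gas phase, 4.9 kcal/mol, is smaller than that of partner A, 20.7 kcal/mol. On the frontier orbitals, the gap from the HOMO of partner A to the LUMO of partner B at B3LYP-D3(BJ)/def2-SVP, 6.1 eV, is larger than the gap from the HOMO of partner B to the LUMO of partner A at B3LYP-D3(BJ)/def2-SVP, 5.3 eV. The quantity that was asked for is the climb from the complex, for which the calculation finds an 18.7 kcal/mol barrier in electronic energy above the complex of the two partners at ωB97M-V/def2-TZVP//B3LYP-D3(BJ)/def2-SVP in the gas phase. Against this value, the blind forecast of 13.0 kcal/mol for the barrier in electronic energy above the complex of the two partners at ωB97M-V/def2-TZVP//B3LYP-D3(BJ)/def2-SVP in the gas phase was 5.7 kcal/mol too low.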